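`c1ccc([C:8]#[N+:5][S-:4])cc1.CS[CH:6]=[CH2:2]`

I start with the drawing, before any energy. One partner stays the same in all four cases: `[S-:4][N+:5]#[C:8]c1ccccc1`. It is a linear chain of three atoms, C8, N5 and S4, with a phenyl group on C8. N5 carries a formal positive charge and S4 a formal negative one. The other partner is an alkene with one group on it. C2 is a bare methylene end. C6 carries one hydrogen and the group that varies.

Here is the whole change for the methylthio member: `c1ccc([C:8]#[N+:5][S-:4])cc1.CS[CH:6]=[CH2:2]>>CS[C@H:6]1[S:4][N:5]=[C:8](c2ccccc2)[CH2:2]1`. I read two new bonds off it. C8-C2 forms. S4-C6 forms. C2-C6 drops to a single bond, and C8-N5 drops from a triple to a double bond. The drawn product `CS[C@@H:6]1[CH2:2][C:8](c2ccccc2)=[N:5][S:4]1` is a five-membered ring with one double bond in it. S4 stays bonded to N5. The group on C6 stays on C6, now in a ring position beside S4.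

The varied group sits directly on a reacting atom. I go through the partners one by one. The methylthio member `[CH2:2]=[CH:6]SC` has sulfur bonded to C6. The oxazol-2-yl member `[CH2:2]=[CH:6]c1ncco1` has a ring carbon bonded to C6, and that ring carbon stands between the ring oxygen and the ring nitrogen. The methylseleno member `[CH2:2]=[CH:6][Se]C` has selenium on C6, with a methyl group on the selenium. The cyanomethyl member `[CH2:2]=[CH:6]CC#N` has a saturated carbon on C6, and the cyano group sits on that saturated carbon.

I sort them by the atom bonded to C6. Sulfur and selenium make one pair: the methylthio and methylseleno members. Carbon makes the other pair: the oxazol-2-yl and cyanomethyl members. Inside the carbon pair the drawings part ways. In one, the alkene stands directly on an unsaturated ring. In the other, a saturated carbon stands between the alkene and the cyano group.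

What would someone expect from these drawings alone? The forecaster reasoned that the ranking would rest on two things. One would be how the group on C6 tuned the frontier orbitals of the alkene. The other would be how well it stabilized the partial charge and radical character building up at C6. The forecaster expected the lowest barrier for the oxazol-2-yl member. The forecaster reasoned that conjugation would narrow the orbital gap with the dipole in either direction. The forecaster expected the two chalcogen members to come next. The forecaster thought that their lone pairs would raise the highest occupied orbital of the alkene. The forecaster judged that selenium would activate a little more strongly than sulfur. That would place the methylseleno member below the methylthio member. The forecaster thought that the saturated carbon would insulate the cyano group from the alkene. The forecaster expected that member to behave as an unactivated terminal alkene, with the highest barrier of the four.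

I need an energy scale now. Energies are given in electronic energy at ωB97M-V/def2-TZVP//B3LYP-D3(BJ)/def2-SVP in the gas phase and a barrier is counted from the separated molecules, unless something else is named.

Now the barriers. The blind forecast that the barriers would rise in the order the oxazol-2-yl member, the methylseleno member, the methylthio member and the cyanomethyl member does not hold: in rising order of the barrier in electronic energy above the separated molecules at ωB97M-V/def2-TZVP//B3LYP-D3(BJ)/def2-SVP in the gas phase: the oxazol-2-yl member, 7.2 kcal/mol, and the methylthio member, 7.6 kcal/mol, and the cyanomethyl member, 7.9 kcal/mol, about the same; the methylseleno member, 9.2 kcal/mol. Across the four, the calculation spans a range of 2.0 kcal/mol between the lowest and the highest value of the barrier in electronic energy above the separated molecules at ωB97M-V/def2-TZVP//B3LYP-D3(BJ)/def2-SVP in the gas phase in the series.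

I take one other quantity at a time, and the reaction energy is the one I try now. In rising order of the reaction energy in electronic energy between the separate, relaxed molecules of the two sides at ωB97M-V/def2-TZVP//B3LYP-D3(BJ)/def2-SVP in the gas phase: the methylthio member, -53.2 kcal/mol, and the cyanomethyl member, -53.1 kcal/mol, and the methylseleno member, -52.9 kcal/mol, about the same; the oxazol-2-yl member, -50.1 kcal/mol.

I move to the transition state itself. By bond order is meant the Wiberg bond order in the IAO basis, at B3LYP-D3(BJ)/def2-SVP. The transition state is early in all four members.

I measure the two forming bonds one at a time. I take C8-C2. The optimised structures have a C8-C2 distance of 2.20 Å at the transition state of the methylthio member and a C8-C2 distance of 2.22 Å at the transition state of the oxazol-2-yl member. Beside them stand a C8-C2 distance of 2.20 Å at the transition state of the methylseleno member and a C8-C2 distance of 2.22 Å at the transition state of the cyanomethyl member.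

Now S4-C6. In rising order of the length of S4-C6 at the transition state: the cyanomethyl member, 2.75 Å; the oxazol-2-yl member, 2.87 Å; the methylseleno member, 2.94 Å; the methylthio member, 2.98 Å.

Distances are one measure. How far has each bond come in bond order? C8-C2 has made 31% of its change in bond order at the transition state of the methylthio member, and C8-C2 has made 29% of its change in bond order at the transition state of the oxazol-2-yl member. C8-C2 has made 31% of its change in bond order at the transition state of the methylseleno member, and C8-C2 has made 30% of its change in bond order at the transition state of the cyanomethyl member.

And S4-C6? In rising order of the share of its change in bond order that S4-C6 has made at the transition state: the methylthio member, 19%, and the methylseleno member, 20%, and the oxazol-2-yl member, 20%, about the same; the cyanomethyl member, 26%.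

One question remains for me: how evenly do the two forming bonds change? In rising order of the synchronicity at the transition state: the methylthio member, 0.77, and the methylseleno member, 0.79, and the oxazol-2-yl member, 0.82, about the same; the cyanomethyl member, 0.94.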